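`C[C@@]1(C2CC2)C[C@:8]2(C)[N:2]=[CH:1][C@H:5]1[N:4]=[N:9]2`

A methyl group sits on C8 and a hydrogen on C5, and the ring carbon next to C5 carries a second methyl group and a cyclopropyl group: `C[C@@]1(C2CC2)C[C@:8]2(C)[N:2]=[CH:1][C@H:5]1[N:4]=[N:9]2>>C[C@@]1(C2CC2)C[C:8](C)=[N:2][CH:1]=[CH:5]1.[N:4]#[N:9]`. The step drawn here, read from left to right, is a retro-Diels-Alder loss of dinitrogen from the bridged adduct of an azine and an alkene or allene. The reactant, `C[C@@:8]12C[C@@](C)(C3CC3)[C@@H:5]([CH:1]=[N:2]1)[N:4]=[N:9]2`, is a bicycle with C5 and C8 as bridgeheads, linked by three bridges of two atoms each: the doubly bonded nitrogens N9 and N4, the imine unit of N2 and C1, and a carbon bridge made of a methylene group and the substituted ring carbon. The product side holds two molecules. One is dinitrogen, `[N:4]#[N:9]`, built from N4 and N9. The other, `C[C:8]1=[N:2][CH:1]=[CH:5][C@](C)(C2CC2)C1`, is a six-membered ring with one nitrogen atom and two double bonds. Two bonds break: C8-N9 and N4-C5. N9-N4 rises to a triple bond. C8-N2 rises to a double bond, C5-C1 rises to a double bond, and C1-N2 drops to a single bond. Each of these three pairs is already bonded in the reactant: no atom pair that is unbonded on the reactant side is bonded on the product side. C8 and C5 are drawn as stereocentres in the reactant and carry no stereo mark in the product. For both reaction energies the reactant side's energy is taken off the product side's: a difference between the separate, relaxed molecules of the two sides; the level is B3LYP-D3(BJ)/def2-SVP in the gas phase, for geometries and harmonic frequencies too; throughout this class one molecule becomes two; each species counts as an ideal gas at 1 atm, 298.15 K. This step's reaction energy is -32.7 kcal/mol in electronic energy and -48.2 kcal/mol in free energy: a correction of -15.5 kcal/mol. -13.2 kcal/mol is the entropy term by itself: splitting one molecule into two trades vibration for translation and rotation; the rest of the correction, -2.3 kcal/mol, is zero-point energy and thermal enthalpy. Taking every class together, over 8,144 computed steps in which one molecule becomes two, none larger than 24 non-hydrogen atoms, the median correction is -15.1 kcal/mol, four in five from -17.1 kcal/mol to -13.3 kcal/mol; for a step whose class is not counted, that gives: electronic reaction energy less 15.1 kcal/mol, margin 2.0 kcal/mol. The margin is too narrow for some kinds of splitting, though, which take off about 18 kcal/mol. Narrowed to this class (538 counted steps) the median correction is -15.3 kcal/mol and four in five fall between -15.8 kcal/mol and -14.9 kcal/mol; this step lies inside that range. On a further step of the class the estimate of the reaction energy in free energy is its electronic reaction energy less 15.3 kcal/mol, give or take 0.5 kcal/mol, as far as that range reaches from the median; it is the correction's spread that the margin measures: how accurate the reaction energy is at this level is another matter. This step by the coarser rule: -47.8 kcal/mol, against -48.2 kcal/mol from the calculation, a gap of 0.4 kcal/mol, inside that rule's margin of 2.0 kcal/mol. Worked with the class's median, -32.7 kcal/mol less 15.3 kcal/mol comes to -48.0 kcal/mol, 0.2 kcal/mol from the computed -48.2 kcal/mol, inside the class's margin of 0.5 kcal/mol; the nearer estimate is the class's.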